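The bonds to make and to give up can be read straight off `CC[N+:8](=[CH2:7])[O-:4].O=C1OC[CH:6]=[CH:5]1>>CC[N:8]1[CH2:7][C@@H:5]2C(=O)OC[C@@H:6]2[O:4]1`: C7-C5 and O4-C6 are the new bonds. The step drawn here, read from left to right, is a 1,3-dipolar cycloaddition of a nitrone to an alkene. On the left stand two molecules. `[CH2:7]=[N+:8]([O-:4])CC` is the nitrone: N8 carries an ethyl group, a double bond to the methylene carbon C7 and a single bond to O4, with a formal plus charge on N8 and a formal minus charge on O4. `O=C1[CH:5]=[CH:6]CO1` is a five-membered unsaturated lactone, and its one carbon-carbon double bond is C5-C6. C5 is joined directly to the carbonyl carbon of the ester group, and C6 is joined to the ring methylene that carries the ring oxygen. Each of these two alkene carbons has one hydrogen. On the right stands one neutral molecule, `CC[N:8]1[CH2:7][C@@H:5]2C(=O)OC[C@@H:6]2[O:4]1`. C7-N8 drops to a single bond, and C5-C6 drops to a single bond. No bond is lost outright. O4, N8, C7, C5 and C6 make up a new five-membered ring, and it shares C5-C6 with the lactone ring. C5 and C6 are stereocentres in the product, each drawn with a defined configuration. All energies are electronic energies in the gas phase; a reaction energy is the difference between the separate, relaxed molecules of the two sides; the geometries come from B3LYP-D3(BJ)/def2-SVP and stay the same at both levels. At B3LYP-D3(BJ)/def2-SVP this step's reaction energy is -31.4 kcal/mol; at B3LYP-D3(BJ)/def2-TZVP it is -23.9 kcal/mol, a shift of +7.5 kcal/mol. Within the class, over 482 counted steps, shifts run from +6.2 kcal/mol to +8.4 kcal/mol in eight cases of ten, with a median of +7.3 kcal/mol; this step, one of those counted, lies inside that span. For a further step in this class, the class's rule gives its reaction energy at B3LYP-D3(BJ)/def2-TZVP as the one at B3LYP-D3(BJ)/def2-SVP plus 7.3 kcal/mol, allowing 1.1 kcal/mol (how far the span above reaches from its median); the margin tells how well the one level can stand in for the other in this class, not how accurate either is. Applied to this step, the rule turns -31.4 kcal/mol into -24.1 kcal/mol (plus 7.3 kcal/mol); at B3LYP-D3(BJ)/def2-TZVP the calculation gives -23.9 kcal/mol, 0.2 kcal/mol away, inside the margin. B3LYP-D3(BJ)/def2-TZVP puts this step's reaction energy too high: on the same geometries ωB97M-V/def2-TZVP gives -34.7 kcal/mol.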